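Start with the drawn reactant, `CO[C:8]1=[C:2](OC)[C@@H:9](C)[C:4]1=O`. The ring has four carbons. C4 is the carbonyl carbon and is bonded to C8 and C9. C8 and C2 are joined by the ring double bond, and each bears a methoxy group. C9 bears the methyl group and one hydrogen, and it is the only ring carbon with a hydrogen on it.

Now the change, as drawn: `CO[C:8]1=[C:2](OC)[C@@H:9](C)[C:4]1=O>>CO[C:8](/[C:2](OC)=[CH:9]\C)=[C:4]=O`. C4-C9 breaks, which opens the ring. C8-C2 drops to a single bond, C2-C9 rises to a double bond, and C4-C8 rises to a double bond. C4 keeps its oxygen and ends up in a ketene. Neither methoxy group moves, and the methyl group stays on C9. The open chain runs C9, C2, C8, C4, and the alkene sits at C2-C9.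

Both paths change exactly these bonds. They go by the name of that alkene: the E-alkene path ends at `C/C=C(/OC)C(=C=O)OC`, and the Z-alkene path ends at `C/C=C(\OC)C(=C=O)OC`.

The forecaster reasoned that the two paths would differ only in the way C9 rotates. It reasoned that a methyl group turning outward, away from the breaking bond, would give the Z-alkene. It reasoned that a methyl group turning inward, toward C4, would give the E-alkene. The forecaster thought that inward rotation would force the methyl group past C4 while the breaking bond would still be partly intact. The forecaster expected that the Z-alkene path would have the lower barrier. It guessed the size of the gap as well, and it expected the methoxy group on C2 and the linear ketene to narrow it.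

Unless something else is named, an energy here is an electronic energy at ωB97M-V/def2-TZVP on geometries from B3LYP-D3(BJ)/def2-SVP in the gas phase, and a barrier is counted from the reactant at its lowest located minimum. For the two barriers, the blind forecast that the Z-alkene path would have the lower barrier holds: the barrier in electronic energy above the reactant at its lowest located minimum at ωB97M-V/def2-TZVP//B3LYP-D3(BJ)/def2-SVP in the gas phase on the E-alkene path, 33.9 kcal/mol, is higher than that on the Z-alkene path, 30.8 kcal/mol. The blind forecast of 3.0 kcal/mol for the gap by which the Z-alkene path would lie below the other, both barriers taken in electronic energy above the reactant at its lowest located minimum at ωB97M-V/def2-TZVP//B3LYP-D3(BJ)/def2-SVP in the gas phase, came out 0.1 kcal/mol too small, which counts as a hit.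

Side by side in the calculation, the barrier in electronic energy above the reactant at its lowest located minimum at ωB97M-V/def2-TZVP//B3LYP-D3(BJ)/def2-SVP in the gas phase of the E-alkene path lies 3.1 kcal/mol above that of the Z-alkene path. The Z-alkene path is favoured over the E-alkene path, of the paths computed.

What do the two saddle points look like at the breaking bond? C4-C9 at the Z-alkene transition state, 2.23 Å, and that bond at the E-alkene transition state, 2.25 Å, are about the same. Bond orders are Wiberg bond orders in the IAO basis, at B3LYP-D3(BJ)/def2-SVP. As for the position of the saddle point along each path, the transition state is late in both paths.

Then the product side of each path: the reaction energy in electronic energy between the separate, relaxed molecules of the two sides at ωB97M-V/def2-TZVP//B3LYP-D3(BJ)/def2-SVP in the gas phase on the Z-alkene path, 16.6 kcal/mol, and that on the E-alkene path, 17.3 kcal/mol, are about the same.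

Last, the same two barriers at the geometry level: the barrier in electronic energy above the reactant at its lowest located minimum at B3LYP-D3(BJ)/def2-SVP in the gas phase on the E-alkene path, 30.2 kcal/mol, is higher than that on the Z-alkene path, 26.6 kcal/mol.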